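Take the bonds in this step, `O(C[CH:4]=[CH2:3])c1c(c(oc(/C=C/c2ccc(cc2)N(C)C)[c:2]1)=O)C(/C=C/c1ccc(cc1)OC)=O>>C(/C(=O)c1c2[c:2](c(/C=C/c3ccc(cc3)N(C)C)oc1=O)[C@H:4](CO2)[CH2:3])=C\c1ccc(OC)cc1`: C4-C2 forms, and no bond breaks. C3-C4 becomes single. In kind, the step is a closure of a five-membered ring by an aryl radical at an allyl group.

Now look at what stands around the reacting atoms, as you would on the board. C2 is the ring carbon drawn as the radical centre, and it carries no hydrogen. One neighbour of C2 bears the ether oxygen of the allyl group. The other bears the alkenyl chain that ends in the dimethylaminophenyl ring. C4 is the inner alkene carbon of the allyl group, and C3 is its terminal methylene. In the product, C3 is the carbon drawn with the unpaired electron, and C4 has become a ring atom.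

So what do you ask? How far apart are C4 and C2 at the saddle point, and how much has the alkene bond stretched there? Take the alkene alone: the drawn double bond comes with C3-C4 measuring 1.32 Å at the reactant end. The calculation then finds C4-C2 measuring 2.44 Å in the transition state, beside a C3-C4 length of 1.34 Å in the transition structure. Set these next to C4-C2 measuring 1.51 Å at the path's product end and C3-C4 measuring 1.48 Å at the product end of the path.

How high does the barrier lie, then? For the energies, gas-phase electronic energy is meant, measured from the starting minimum. A neural network potential named OrbMol v2 provided both energies and geometries. For this ring closure, the computation gives a 1.2 kcal/mol barrier. And where does the step come out? Next comes a reaction energy of -39.6 kcal/mol, from start to end of the path. A single initial conformer lies behind the barrier. The potential imitates ωB97M-V/def2-TZVPD.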